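Question: for the step `C[N-:7][N+:1]#[C:3]C(F)(F)F.C[Si](C)(C)[C:6]#[CH:5]>>C[Si](C)(C)[c:6]1[c:3](C(F)(F)F)[n:1][n:7](C)[cH:5]1`, how high is the barrier, and how far does its number differ from level to level on one set of optimised structures?

C3-C6 and N7-C5 are the bonds that have to be made; the drawing marks no bond that has to be broken outright. C3-N1 and C6-C5 are triple on the left and stand as ring bonds on the right, and N1-N7 stands in the new ring as well. On the left, N7 carries the methyl group and a formal negative charge, N1 a formal positive charge, and C3 the trifluoromethyl group. In the other partner, C6 carries the trimethylsilyl group and C5 its hydrogen. The product is a five-membered ring in which the carbon with the trimethylsilyl group stands next to the carbon with the trifluoromethyl group. As drawn, from left to right, this step is a 1,3-dipolar cycloaddition of a nitrile imine to an alkyne.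

The saddle point of this step and the minima on both sides were optimised at B3LYP-D3(BJ)/def2-SVP; PBE0-D3(BJ)/def2-SVP and ωB97X-D/def2-SVP are single points on those geometries. At the saddle point the reacting atoms C3, C6, C5, N7 and N1 form a ring of five atoms. Three questions stay open. What does each single point do to the barrier? How high is the barrier at each level, from the separated molecules and from the complex of the two partners? And what is the reaction energy at each level?

What follows is electronic energy at B3LYP-D3(BJ)/def2-SVP in the gas phase, with each barrier counted from the separated molecules, wherever nothing else is named. The shifts come first. Set against B3LYP-D3(BJ)/def2-SVP, PBE0-D3(BJ)/def2-SVP//B3LYP-D3(BJ)/def2-SVP moves the barrier, counted from the separated molecules, by 0.2 kcal/mol: the two values count as about the same; both barriers are in electronic energy in the gas phase. For the other single point, set against B3LYP-D3(BJ)/def2-SVP, ωB97X-D/def2-SVP//B3LYP-D3(BJ)/def2-SVP raises the barrier, counted from the separated molecules, by 3.5 kcal/mol; both barriers are in electronic energy in the gas phase.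

Now the barriers themselves, in the same order of levels. Level after level on the same structures (the saddle point and the minima on both sides, from B3LYP-D3(BJ)/def2-SVP), the barrier in electronic energy above the separated molecules in the gas phase reads 0.9 kcal/mol at B3LYP-D3(BJ)/def2-SVP, 1.1 kcal/mol at PBE0-D3(BJ)/def2-SVP and 4.4 kcal/mol at ωB97X-D/def2-SVP. The complex of the two partners is the second starting point. From that complex the calculation has a barrier of 8.2 kcal/mol in electronic energy above the complex of the two partners at B3LYP-D3(BJ)/def2-SVP in the gas phase. The single point on the same structures comes to a barrier of 7.6 kcal/mol in electronic energy above the complex of the two partners at PBE0-D3(BJ)/def2-SVP//B3LYP-D3(BJ)/def2-SVP in the gas phase. The two starting points can now be set side by side at the geometry's own level. Counted from the complex of the two partners the barrier in electronic energy at B3LYP-D3(BJ)/def2-SVP in the gas phase is 7.3 kcal/mol higher than counted from the separated molecules. One caution: in a basis of this size each partner borrows the other's basis functions once the two are close, which lowers the complex and the transition state by a few kcal/mol against the separated molecules (basis-set superposition).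

Now the two ends of the path, from `C[N-][N+]#CC(F)(F)F` and `C#C[Si](C)(C)C` to `Cn1cc([Si](C)(C)C)c(C(F)(F)F)n1`. For this change the calculation has a reaction energy of -114.1 kcal/mol in electronic energy between the separate, relaxed molecules of the two sides at B3LYP-D3(BJ)/def2-SVP in the gas phase. The first single point comes to a reaction energy of -125.2 kcal/mol in electronic energy between the separate, relaxed molecules of the two sides at PBE0-D3(BJ)/def2-SVP//B3LYP-D3(BJ)/def2-SVP in the gas phase. The second single point comes to a reaction energy of -123.2 kcal/mol in electronic energy between the separate, relaxed molecules of the two sides at ωB97X-D/def2-SVP//B3LYP-D3(BJ)/def2-SVP in the gas phase. Outside that comparison, ωB97M-V/def2-TZVP, which benchmarks usually find more accurate, gives this step a barrier of 6.6 kcal/mol above the separated molecules and a reaction energy of -113.6 kcal/mol on the same geometries.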